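Look at which groups sit on the reacting atoms in this reaction as drawn: `O=[c:3]1[o:8][n:2][c:7](-[c:5]2ccc(-c3cccnc3)nc2)[o:1]1>>O=[C:3]=[O:8].c1cncc(-c2cc[c:5]([N:2]=[C:7]=[O:1])cn2)c1`. As drawn, from left to right, this step is a loss of carbon dioxide from a dioxazolone to an isocyanate (the Lossen type).

What do you see on the left? You see one molecule, built around a five-membered ring of two oxygens, one nitrogen and two carbons. Walk round that ring from C3: O8, N2, C7, O1, and back to C3. C3 carries a carbonyl oxygen outside the ring. What sits on C7? A pyridine ring, joined through its carbon C5. The ring nitrogen of that pyridine stands two bonds from C5, and the carbon across the ring from C5 carries a second pyridine ring. That second ring is joined through a carbon two bonds from its own nitrogen. No hydrogen sits on C3, C5, C7 or N2.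

And on the right? You now have two molecules. One is carbon dioxide, made up of C3, O8 and the carbonyl oxygen of the left side. The other is the isocyanate, in which the chain N2, C7, O1 stands on C5 of the pyridine ring.

Which bond is new? Just one, C5-N2: C5 passes from C7 to N2. Which bonds are gone? You lose three: C5-C7, N2-O8 and C3-O1. What becomes of the two oxygens labelled in the ring? C7-O1 rises to a double bond, and O8-C3 rises to a double bond.

Each reaction energy is taken between the separate, relaxed molecules of the two sides; the comparison is of electronic energies in the gas phase; one set of geometries, optimised at B3LYP-D3(BJ)/def2-SVP, serves both levels. This step's reaction energy is -45.2 kcal/mol at B3LYP/def2-SVP and -41.7 kcal/mol at B3LYP-D3(BJ)/def2-SVP, a shift of +3.5 kcal/mol. Within the class, over 256 counted steps, the shift has its median at +3.5 kcal/mol; +3.2 kcal/mol to +4.2 kcal/mol holds eight of ten; this step, one of those counted, lies inside that span. For a further step of this class, add 3.5 kcal/mol to its reaction energy at B3LYP/def2-SVP to estimate the one at B3LYP-D3(BJ)/def2-SVP; 0.7 kcal/mol is the margin, that span's farthest reach from its median; the margin is on the shift between the two levels alone, not on how accurate either level is. Worked on this step, -45.2 kcal/mol plus 3.5 kcal/mol makes -41.7 kcal/mol: the value at B3LYP-D3(BJ)/def2-SVP, to the tenth.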